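The forecaster had before it only the drawn structures, the list of bonds that change, and the statement of method and medium; no energy, no distance and no bond order was available to it. What the structures show is this. The reactant `Clc1cccc([C:2]([S:3][CH2:7][CH:4]=[CH2:9])=[CH2:6])c1` carries a chlorophenyl ring on C2, which is doubly bonded to the methylene carbon C6 and singly bonded to S3. Sulfur in turn holds an allyl group, attached through C7, with C4 in the middle and C9 at the open end. In the product `Clc1cccc([C:2](=[S:3])[CH2:6][CH2:9][CH:4]=[CH2:7])c1` the sulfur is bonded to C2 alone. C6-C9 forms and S3-C7 breaks. C2-S3 rises to a double bond, as does C7-C4, while C6-C2 drops to a single bond and C4-C9 does likewise. The reacting atoms C6, C2, S3, C7, C4 and C9 close into a ring of six atoms at the transition state, in a chair shape.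

From these structures the forecaster reasoned that nothing in the ring is charged and that substituents should matter moderately. The aryl group on C2 was thought to stabilise both ends of the path about equally, so that it should leave the barrier nearly untouched. In the forecaster's view sulfur would matter most. The forecaster argued that the bond from sulfur to carbon would cost less to break than the corresponding bond to oxygen, and it reasoned that the barrier should therefore lie beneath that of an oxygen analogue. The forecaster judged that a double bond from carbon to sulfur would bring no strong gain, so the reaction should be close to thermoneutral. On that reasoning the transition state was expected to sit in the middle of the path, with both partial bonds expected to be clearly stretched. The forecaster assumed that the breaking bond to sulfur would be the longer of the two, since its length at rest would already be long.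

The geometry comes first. At the product end the optimised structure has a C6-C9 distance of 1.55 Å at the product end of the path, and the saddle point shows a C6-C9 distance of 2.10 Å at the transition state. For this carbon-carbon contact, the forecast of 2.35 Å for C6-C9 is 0.25 Å longer than the calculated value. The bond to sulfur starts from an S3-C7 distance of 1.85 Å at the reactant end of the path and reaches an S3-C7 distance of 2.28 Å at the transition state. The forecast of 2.42 Å for S3-C7 is 0.14 Å longer than the calculated value and counts as a hit. The saddle point is characterised by a single imaginary frequency of 418i cm-1; within that motion, C6-C9 makes up 70% of the stretching of the two forming and breaking bonds in the imaginary mode.

How far the bonding has changed is a separate question from distance, and it needs a definition: the bond orders are of Wiberg's kind, in the IAO basis and the charges are IAO charges, at B3LYP-D3(BJ)/def2-SVP. By that count the ring contains a bond order of 0.45 for C6-C9 at the transition state and a bond order of 0.50 for S3-C7. The four bonds that only change their order can be read alongside: the calculation finds a bond order of 1.32 for C2-S3, a bond order of 1.42 for C7-C4 and a bond order of 1.43 for C6-C2, and the allyl fragment has a bond order of 1.44 for C4-C9. Expressed as progress, C6-C9 has made 46% of its change in bond order, and S3-C7 has made 48% of its change in bond order. As to the sequence of the two, S3-C7 and C6-C9 are about equally far along at the transition state, and the path runs in one stage. On the charge at sulfur, the computed values are 0.12 e on S3 at the reactant end of the path and -0.02 e on S3 at the transition state. Concerning the place of the saddle point along the path, the blind forecast that the transition state would be central holds: the transition state is central.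

The energies remain, and their convention must be fixed beforehand: what follows is electronic energy at PBE0-D3(BJ)/def2-SVP on geometries from B3LYP-D3(BJ)/def2-SVP in the gas phase wherever nothing else is named, with each barrier counted from the minimum at the reactant end of the path. Between reactant and product the calculation yields a reaction energy in electronic energy between the minima at the two ends of the path at PBE0-D3(BJ)/def2-SVP//B3LYP-D3(BJ)/def2-SVP in the gas phase that comes to -5.2 kcal/mol. The climb to the chair saddle point is a barrier in electronic energy above the minimum at the reactant end of the path at PBE0-D3(BJ)/def2-SVP//B3LYP-D3(BJ)/def2-SVP in the gas phase that comes to 19.3 kcal/mol. Against that number, the blind forecast of 23.0 kcal/mol for the barrier in electronic energy above the minimum at the reactant end of the path at PBE0-D3(BJ)/def2-SVP//B3LYP-D3(BJ)/def2-SVP in the gas phase lies 3.7 kcal/mol over the calculated value.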